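Bonds that have to change in `FC(F)(F)[C:1]1=[C:9](c2cccc(Cl)c2)[CH2:5][N:6]=[N:4][CH2:2]1>>FC(F)(F)[C:1]([C:9](c1cccc(Cl)c1)=[CH2:5])=[CH2:2].[N:6]#[N:4]`: C5-N6 and C2-N4 break, and these are the only two that go outright. Nothing new forms between atoms that were apart in the reactant; every other change is a change of order between atoms already joined.

Walking round the ring of `FC(F)(F)[C:1]1=[C:9](c2cccc(Cl)c2)[CH2:5][N:6]=[N:4][CH2:2]1`: C1, C9, C5, N6, N4, C2 and back to C1, six atoms. C1 carries the trifluoromethyl group. C9 carries the chlorophenyl group, with its chlorine meta to the point of attachment. C9-C1 is the carbon-carbon double bond of the ring and N4-N6 its nitrogen-nitrogen double bond. C5 and C2 are the two methylene carbons, each joined to one alkene carbon and one nitrogen.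

Each nitrogen has one bond to carbon and a double bond to its partner, and in the product it keeps only the bond to its partner. N4-N6 rises to a triple bond, and this pair of atoms leaves as `N#N`. C5, C9, C1 and C2 remain as an open chain of four carbons. C5-C9 rises to a double bond, C1-C2 rises to a double bond, and C9-C1 drops to a single bond. That chain is the diene `[CH2:5]=[C:9]([C:1](=[CH2:2])C(F)(F)F)c1cccc(Cl)c1`, with two methylene ends at C5 and C2. The trifluoromethyl and chlorophenyl groups are carried along on C1 and C9, and none of their own bonds change.

Bookkeeping on the drawn structures: leaving the chlorophenyl ring aside, the reactant has two pi bonds and the products have four among them, which balances the two single bonds lost. All of these changes belong to the same step. What remains to ask is how high its barrier is.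

Each number in a solvent rests on single points at the gas-phase geometries, in electronic energy at B3LYP-D3(BJ)/def2-SVP, and is set against the gas phase; the barrier is counted from the minimum at the reactant end of the path; up to 0.5 kcal/mol counts as about the same. The calculation gives this step a barrier of 10.6 kcal/mol in the gas phase. Acetonitrile raises the barrier by 1.8 kcal/mol in the conductor-like model and raises it by 2.7 kcal/mol in SMD. Toluene raises the barrier by 1.0 kcal/mol in the conductor-like model and raises it by 1.6 kcal/mol in SMD. Of the two solvents in the conductor-like model, acetonitrile gives the higher barrier, by 0.8 kcal/mol. The charges are IAO charges. The labelled atoms are the ring atoms as drawn, C1, C9, C5, N6, N4 and C2; at them C5-N6 and C2-N4 break, C5-C9 and C1-C2 rise to double bonds, N4-N6 rises to a triple bond, and C9-C1 drops to a single bond. The labelled atoms bear about as much charge, whatever its sign, at the transition state as at the reactant end of the path. In every 100 steps computed alike whose labelled atoms bear about as much charge, signs aside, at the transition state, acetonitrile in the conductor-like model lowers the barrier in 46, raises it in 18 and leaves it about the same in 36: this step belongs to the 18 with the higher barrier; in SMD acetonitrile raises this step's barrier.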